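Which bonds have to be made and broken here? Read them off `COc1ccccc1[S@:9](=[O:1])[S:5][CH:6](C)C>>COc1ccccc1[S:9][OH:1].C[C:6](C)=[S:5]`: H6-O1 has to be made, while H6-C6 and S5-S9 have to be broken. As drawn, from left to right, this step is a syn elimination of a thiosulfinate over five centres, giving a thiocarbonyl compound and a sulfenic acid. What is the reactant, then? It is a single molecule built around S9, which carries O1 as a doubly bonded oxygen, S5 and a benzene ring. That ring has a methoxy group on the carbon next to the one bearing S9, and S9 is drawn as a stereocentre. S5 is the other sulfur, the link between S9 and C6. And what sits on C6? Two methyl groups and H6, the hydrogen that O1 takes up. At the saddle point the reacting atoms O1, S9, S5, C6 and H6 form a ring of five atoms. Breaking S5-S9 divides the molecule into two products. C6-S5 rises to a double bond, and S9-O1 drops to a single bond. What do you hold in the end? In the thiocarbonyl compound, S5 is doubly bonded to C6, which keeps its two methyl groups. In the sulfenic acid, O1 bears the former H6 and stands singly bonded to S9.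
In the steps of this class one molecule passes through the saddle point; either barrier is a height above the reactant at its lowest located minimum; energies, harmonic frequencies and geometries are from B3LYP-D3(BJ)/def2-SVP, the gas ideal, 1 atm, 298.15 K. From electronic to Gibbs free energy a barrier adds three changes: zero-point energy, thermal enthalpy, and entropy times minus the temperature. A correction of -3.7 kcal/mol leads from this step's barrier of 16.8 kcal/mol in electronic energy to 13.1 kcal/mol in free energy. Four in five corrections among 96 counted steps of this class fall between -4.1 kcal/mol and -2.8 kcal/mol; the median is -3.2 kcal/mol; the step told here lies inside that range. For a further step of the class: its electronic barrier less 3.2 kcal/mol, margin 0.9 kcal/mol: enough in at least four of five counted steps. Tried on this step: 16.8 kcal/mol with 3.2 kcal/mol taken off comes to 13.6 kcal/mol; the calculation gives 13.1 kcal/mol: 0.5 kcal/mol off, inside the margin. A basis as small as def2-SVP describes oxidised sulfur poorly. B3LYP-D3(BJ)/def2-SVP puts this step's electronic barrier too low: on the same geometries ωB97M-V/def2-TZVP gives 28.6 kcal/mol.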